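Question: what can be said about the barrier of this four-ring closure before anything is computed for this molecule, and how does that compare with the calculation?

Answer. What can be said about this barrier before anything is computed for the molecule itself? The starting point is the drawing. One reactant is `O[C:6](O)=[CH2:8]`, in which C6 carries two hydroxyl groups and is doubly bonded to the methylene carbon C8. The other is `C[C:7](N)=[O:4]`, in which C7 carries a methyl group and an amino group and is doubly bonded to O4. The product is `C[C@:7]1(N)[O:4][CH2:8][C:6]1(O)O`, a ring of four atoms built from C7, O4, C8 and C6. Two bonds form: C7-C6 closes between the two substituted carbons, and O4-C8 closes between the oxygen and the methylene end. C6-C8 drops to a single bond, and C7-O4 drops to a single bond. At the saddle point the reacting atoms form a ring of four atoms.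

With this list of bonds the reaction can be placed among relatives that have been treated already.

What makes these reactions one class: C7-C6 and O4-C8 form, and C6-C8 and C7-O4 change their bond order; two reactant molecules; the RGD1 data set, computed anew at B3LYP-D3(BJ)/def2-SVP. Nothing else is shared by rule. The numbers of the class are counted over 40 of the reactions of this class from the RGD1 data set that we have computed anew, each with a path of our own that joins its two ends.

An energy needs its convention, which is this: barriers are counted from the complex of the two partners; unless something else is named they are given in electronic energy, in the gas phase, at ωB97M-V/def2-TZVP//B3LYP-D3(BJ)/def2-SVP.

How close does such a card come when it is tested on its own entries? The test yields a mean absolute error of 12.3 kcal/mol for the card's own estimate of the barrier in electronic energy (the median of the other members), each member left out in turn.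

What is the anchor? It is a median barrier of the class of 58.0 kcal/mol in electronic energy above the complex of the two partners. Toward the bottom of the spread stands a 10th-percentile barrier of the class of 35.1 kcal/mol. On the side of the reaction energies the card has a median reaction energy of the class of 8.9 kcal/mol in electronic energy.

What follows for the present pair of molecules? Here the class card's estimate of 57.3 kcal/mol for the barrier in electronic energy above the complex of the two partners at ωB97M-V/def2-TZVP//B3LYP-D3(BJ)/def2-SVP in the gas phase, made without this reaction, came out 20.4 kcal/mol too low.

What does the treatment of the reaction itself give? For the closure of the ring the calculation finds a barrier of 77.7 kcal/mol in electronic energy above the complex of the two partners at ωB97M-V/def2-TZVP//B3LYP-D3(BJ)/def2-SVP in the gas phase. The product side is described by a reaction energy of 13.0 kcal/mol in electronic energy between the minima at the two ends of the path at ωB97M-V/def2-TZVP//B3LYP-D3(BJ)/def2-SVP in the gas phase. As for the place of the saddle point on the path, the transition state is early.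

The lengths of the two forming bonds remain. How long are they at the saddle points of the relatives? The card holds a median C7-C6 length of 1.84 Å at the transition states of the class and a median O4-C8 length of 2.13 Å, and beside them a 10th-percentile O4-C8 length of 1.93 Å. What do the estimates for the present reaction look like? For the carbon-carbon contact, the class card's estimate of 1.83 Å for C7-C6 at the transition state, made without this reaction, came out 0.19 Å too short. For the oxygen-carbon contact, the class card's estimate of 2.14 Å for O4-C8 at the transition state, made without this reaction, came out 0.15 Å too long. The optimised saddle point of this reaction has 2.02 Å for C7-C6 and 1.99 Å for O4-C8 at the transition state.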